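Take the drawn structures first: `C(OC[C@H:2](NC(=O)[C@@H](CC(=O)O)N)C(=O)OC)(C(C)C)=O.O=C1[N:4](C(c2c1cccc2)=O)[O:8]>>O=C(O)C[C@@H](N)C(=O)N[C:2](C(OC)=O)COC(C(C)C)=O.c12ccccc2C([N:4](C1=O)[OH:8])=O`. On the left, C2 carries H2, a methyl ester group, a methylene bearing an acyloxy group, and an amide nitrogen. In the phthalimide oxyl, O8 sits on N4, the imide nitrogen between the two carbonyls. On the right, C2 is a carbon radical and O8 carries the former H2. C2-H2 breaks and H2-O8 forms. In kind, the step is a hydrogen atom transfer to the phthalimide N-oxyl radical.

The forecaster had the structures, the changing bonds, the method and the questions, but no number. The forecaster reasoned that the amide nitrogen and the ester group on C2 would both help the new radical, and it judged the bond to H2 unusually weak. It expected only part of that help to be felt at the saddle point, since the nitrogen and the ester group would need to lie roughly in one plane with C2. The forecaster thought the oxyl radical strongly electrophilic, and it reasoned that the electron pull of the groups around C2 would work against the abstraction. Contacts between the acid or amine groups of the substrate and the imide carbonyls might need partial reorganising, which would add to the barrier. From all this the forecaster inferred a figure for the barrier. The forecaster pictured H2 sitting between C2 and O8 with about equal bond order to each. It expected the stretched C2-H2 to stay a little longer than the forming H2-O8, since an oxygen-hydrogen bond would have the shorter equilibrium length.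

Now for the energies: counting starts at the two partners' complex, in gas-phase electronic energy. OrbMol v2 (a neural network potential) supplied structures and energies. The potential stands in for ωB97M-V with def2-TZVPD. A small network taught on like steps at the potential's target DFT level corrected the electronic energies. The step comes out with a reaction energy of -0.8 kcal/mol from one end of the path to the other, the products lying together as one complex. For the climb itself, the calculation shows a barrier of 23.2 kcal/mol. The blind guess of 14.0 kcal/mol for the barrier proved 9.2 kcal/mol too low. The barrier counts from a single arrangement and conformer of the partners, and a lower one may exist.

Next comes the link between the imide nitrogen and the oxyl oxygen. The computed structures show N4-O8 measuring 1.25 Å at the reactant end of the path, an N4-O8 distance of 1.32 Å at the saddle point and an N4-O8 distance of 1.36 Å at the end of the path.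

Then the carbon side of the transfer. The reactant has C2-H2 of length 1.09 Å at the reactant end, and the saddle point shows C2-H2 of length 1.31 Å at the saddle. The guess of 1.30 Å for C2-H2 was 0.01 Å too short.

On the oxygen side, the product carries H2-O8 at 0.98 Å in the path's last minimum, and the saddle point carries H2-O8 of length 1.24 Å in the transition state. The forecast of 1.24 Å for H2-O8 proved right to the printed digit. Zero-point energy is left out of the electronic energies, while a hydrogen moves in this step. Not drawn is a hydrogen bond at all three points, from a hydroxyl hydrogen that stays on its atom to a carbonyl oxygen (two bonds from N4). Not drawn is a hydrogen bond at the end, from the former H2 to a carbonyl oxygen (three bonds from C2).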